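What would a forecaster think on seeing `CC[C:5](=[O:8])[CH:10]=[C:6]=[O:4].CO[C:1]#[CH:3]>>CC[c:5]1[o:8][c:1](OC)[cH:3][c:6](=[O:4])[cH:10]1`? The forecaster thought that the new bonds C6-C3 and O8-C1 would not be born equal.

The step drawn here, read from left to right, is a [4+2] cycloaddition of an alpha-oxoketene with an alkyne to a 4H-pyran-4-one.

Partner A is `CC[C:5](=[O:8])[CH:10]=[C:6]=[O:4]`, which bears O4, C5, C6, O8 and C10, and partner B is `[CH:3]#[C:1]OC`, which bears C1 and C3. O8-C1 and C6-C3 are the two bonds that form. The product `CCc1cc(=O)cc(OC)o1` is drawn with a six-membered ring.

Which of the two contacts would come first, and on what grounds? The forecaster reasoned that C6 was the most electrophilic site in partner A because it carried two cumulated double bonds. It reasoned that the methoxy group pushed electron density onto C3 and made that carbon nucleophilic. The forecaster expected C3 to attack C6 first and expected O8 and C1 to close the ring later. What would that mean for the geometry of the saddle point? The forecaster expected C6-C3 to be only partly made there. O8-C1 should stay long, with the ring essentially open at that end. And how high would the climb be? The forecaster reasoned that ketenes were intrinsically reactive and that the donor activated the alkyne. From that it inferred one figure for the barrier above the complex of the two partners. Where on the path would the saddle point lie? The forecaster reasoned that the product ring would gain considerable delocalization and that the step would run strongly downhill. It concluded that this should push the transition state toward the reactant side, and it judged the transition state early.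

Each of these claims needs its own test, and the test of all of them presupposes a saddle point. The calculation locates one, with a single imaginary frequency of 248i cm-1. How far apart do the reacting atoms stand at that point? The optimised structure has C6-C3 at 2.11 Å at the transition state. The forecast of 2.05 Å for C6-C3 came out 0.06 Å too short, which counts as a hit. For the ring-closing contact the structure has O8-C1 at 2.64 Å. The forecast of 2.75 Å for O8-C1 came out 0.11 Å too long, which counts as a hit. What do these distances have to reach? The finished ring has O8-C1 at 1.35 Å at the product end of the path and C6-C3 at 1.46 Å.

A length alone leaves open how much bond is present, so a second gauge is needed. By bond order is meant the Wiberg bond order in the IAO basis, by charge the IAO charge, at B3LYP-D3(BJ)/def2-SVP. The new bonds stand at C6-C3 with a bond order of 0.30 at the transition state and O8-C1 with a bond order of 0.03. Which of them carries the motion across the saddle point? Of the stretching of the two forming bonds in the imaginary mode, C6-C3 makes up 95%. What of the bonds already drawn in the partners? The chain of partner A carries O8-C5 with a bond order of 1.67 at the transition state, C5-C10 with a bond order of 1.18 and C10-C6 with a bond order of 1.47. The triple bond of partner B shows C1-C3 with a bond order of 2.40, and the ketene carbon-oxygen bond shows C6-O4 with a bond order of 1.95. How much of the journey do the new bonds have behind them? C6-C3 stands at 27% of its change in bond order, and O8-C1 stands at 2% of its change in bond order. On average the two forming bonds stand at 15% of their change in bond order. The blind forecast that the transition state would be early holds: the transition state is early.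

Which way has charge moved between the partners? Partner B has given up 0.23 e of charge at the transition state, and partner A has taken up 0.23 e of charge at the transition state. Which pair of frontier orbitals lies closer in energy? The two orbitals to compare are the HOMO of partner B at -6.6 eV at B3LYP-D3(BJ)/def2-SVP and the LUMO of partner A at -1.6 eV at B3LYP-D3(BJ)/def2-SVP. The gap from the HOMO of partner A to the LUMO of partner B at B3LYP-D3(BJ)/def2-SVP, 8.4 eV, is larger than the gap from the HOMO of partner B to the LUMO of partner A at B3LYP-D3(BJ)/def2-SVP, 5.0 eV.

What does it cost to reach this geometry, and which partner pays? Every energy from here on needs its terms stated. Barriers are counted from the complex of the two partners; unless something else is named they are given in electronic energy, in the gas phase, at ωB97X-D/def2-TZVP//B3LYP-D3(BJ)/def2-SVP. The electronic distortion energy of partner A at B3LYP-D3(BJ)/def2-SVP in the gas phase, 17.3 kcal/mol, is larger than that of partner B, 5.3 kcal/mol. Against that cost stands an electronic interaction energy of -18.6 kcal/mol between the two distorted partners at the transition state at B3LYP-D3(BJ)/def2-SVP in the gas phase. The 17.3 kcal/mol of electronic energy to distort partner A, the 5.3 kcal/mol of electronic energy to distort partner B and the electronic interaction energy of -18.6 kcal/mol between them add up to the barrier of 4.0 kcal/mol in electronic energy above the separated molecules at B3LYP-D3(BJ)/def2-SVP in the gas phase.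

What does the whole step come to? For the full path the computed value is a reaction energy in electronic energy between the minima at the two ends of the path at ωB97X-D/def2-TZVP//B3LYP-D3(BJ)/def2-SVP in the gas phase that comes to -63.3 kcal/mol.

One question is left open, the height of the climb out of the complex. The calculation finds a barrier of 17.4 kcal/mol in electronic energy above the complex of the two partners at ωB97X-D/def2-TZVP//B3LYP-D3(BJ)/def2-SVP in the gas phase. The blind forecast of 14.0 kcal/mol for the barrier in electronic energy above the complex of the two partners at ωB97X-D/def2-TZVP//B3LYP-D3(BJ)/def2-SVP in the gas phase came out 3.4 kcal/mol too low.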